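`C1CCC(/[CH:9]=[CH:7]\[CH2:5][O:1][C:8]#[N:4])C1>>C1CCC([C@@H:9]([N:4]=[C:8]=[O:1])[CH:7]=[CH2:5])C1`

`C[Si](C)(C)C/[CH:9]=[CH:7]\[CH2:5][O:1][C:8]#[N:4]>>C[Si](C)(C)C[C@H:9]([CH:7]=[CH2:5])[N:4]=[C:8]=[O:1]`

Each of the two reactions drawn here, read from left to right, is a [3,3]-sigmatropic rearrangement of an allylic cyanate or thiocyanate to an isocyanate or isothiocyanate.

The cyclopentyl member and the (trimethylsilyl)methyl member share one reacting skeleton: an allylic chain in which C5 carries the cyanate oxygen O1, C5 is bonded to C7, and C7 is double-bonded to C9. O1 is attached to C8, and C8 is triply bonded to N4. In both, the new bond N4-C9 forms and O1-C5 breaks, in the same step. Along the chain, C7-C9 drops to a single bond and C5-C7 rises to a double bond; in the cyanate unit, C8-O1 rises to a double bond and the triple bond N4-C8 becomes a double bond. The reacting atoms O1, C5, C7, C9, N4 and C8 form a ring of six atoms at the transition state. The one group that is changed sits on C9, an atom that gains a bond: in the cyclopentyl member it is a saturated five-membered carbon ring joined through one ring carbon, and in the (trimethylsilyl)methyl member it is a methylene carbon that carries a silicon atom with three methyl groups. Each product is an isocyanate with a terminal vinyl group made of C7 and C5; C9 holds N4, C7, a hydrogen and the changed group, and is a stereocentre.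

Each structure is the one optimised at B3LYP-D3(BJ)/def2-SVP, whatever the level of its energy; at 1.0 kcal/mol or less a gap counts as too close to call; both members' barriers are counted from the reactant at its lowest located minimum; all barriers here are electronic energies in the gas phase.

For the cyclopentyl member the barrier at B3LYP/def2-SVP is 17.1 kcal/mol, for the (trimethylsilyl)methyl member it is 15.5 kcal/mol: the two lie 1.6 kcal/mol apart, and the (trimethylsilyl)methyl member has the lower barrier.

The cyclopentyl member comes to a barrier of 15.0 kcal/mol at B3LYP-D3(BJ)/def2-SVP, the (trimethylsilyl)methyl member to one of 14.4 kcal/mol: the two lie 0.6 kcal/mol apart, too close to call.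

Between B3LYP/def2-SVP and B3LYP-D3(BJ)/def2-SVP the two barriers move by -2.1 kcal/mol (the cyclopentyl member) and -1.1 kcal/mol (the (trimethylsilyl)methyl member); the (trimethylsilyl)methyl member's barrier less the cyclopentyl member's makes a gap of -1.6 kcal/mol before the change and of -0.6 kcal/mol after, a move of 1.0 kcal/mol.

Over 206 counted pairs, made of 148 reactions of this class, the median size of a barrier's move is 1.5 kcal/mol, that of a gap's move 0.5 kcal/mol; 1.2 kcal/mol or less is the move of eight gaps in ten; 144 of the pairs have a gap that is called at B3LYP/def2-SVP: at B3LYP-D3(BJ)/def2-SVP the order is kept in 132 of these, turned round in none and too close to call in 12; the count takes in this pair too.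

For a further pair of this class, the gap at B3LYP/def2-SVP stands for the gap at B3LYP-D3(BJ)/def2-SVP, give or take 1.2 kcal/mol in eight cases of ten; against a gap's 0.5 kcal/mol, a barrier's own median move is 1.5 kcal/mol: twice as much or more; these numbers leave aside how near either level comes to the truth.

With 1.0 kcal/mol, the move of this pair's gap lies within the allowance of 1.2 kcal/mol; the order of the two is called at B3LYP/def2-SVP and too close to call at B3LYP-D3(BJ)/def2-SVP.

How often such an estimate holds was counted on some computed cases of the class; for further cases it may hold less often.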